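What number do I give when someone asks how high the barrier of this step is?

Begin with the drawing: `CC[C:6]([CH:5]=[CH2:7])=[CH2:9].c1cc(C[CH:2]=[O:1])co1>>CC[C:6]1=[CH:5][CH2:7][C@H:2](Cc2ccoc2)[O:1][CH2:9]1`. On the diene, an ethyl group stands on C6, right next to the methylene end C9, while C5 carries one hydrogen and leads to the other methylene end, C7. On the aldehyde, C2 is double-bonded to O1 and bears a methylene link to a furan ring. Two bonds form, C7-C2 and C9-O1, and they close a six-membered ring in the product. C5-C6 gains double-bond character. C7-C5, C6-C9 and C2-O1 each drop to a single bond. The step drawn here, read from left to right, is a hetero-Diels-Alder reaction of a diene with a heterodienophile.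

From these structures one would expect a high barrier. The forecaster reasoned that a carbonyl group would be a poor partner for a plain hydrocarbon diene without a Lewis acid. It reasoned that the strong carbon-oxygen pi bond and a modest frontier-orbital match should hold the reaction back. The ethyl group should do little for the barrier, and the furan ring should be a spectator. For the overall energy, the forecaster reasoned that two pi bonds would give way to two new single bonds. It expected the strong carbonyl pi bond to make the step less exothermic than an all-carbon one, and it expected the step to stay clearly downhill.

Now to the calculation. Energies are given in electronic energy at ωB97M-V/def2-TZVP//B3LYP-D3(BJ)/def2-SVP in the gas phase and a barrier is counted from the separated molecules, unless something else is named. The endo transition state, with a ring of six reacting atoms, has a barrier of 25.4 kcal/mol above the separated molecules, in electronic energy at ωB97M-V/def2-TZVP//B3LYP-D3(BJ)/def2-SVP in the gas phase. The blind forecast of 27.0 kcal/mol for the barrier in electronic energy above the separated molecules at ωB97M-V/def2-TZVP//B3LYP-D3(BJ)/def2-SVP in the gas phase turned out 1.6 kcal/mol too high, which counts as a hit.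

From where is that climb counted? So far, from the separated molecules. The complex of the two partners is another starting point, and from it the calculation has a barrier of 27.2 kcal/mol above the complex of the two partners, in electronic energy at ωB97M-V/def2-TZVP//B3LYP-D3(BJ)/def2-SVP in the gas phase.

Now hold the geometries fixed and change the method. On the geometries optimised at B3LYP-D3(BJ)/def2-SVP, the saddle point's and those of the minima on both sides, the barrier in electronic energy above the separated molecules in the gas phase comes to 18.9 kcal/mol at B3LYP-D3(BJ)/def2-SVP, 24.2 kcal/mol at M06-2X/6-311+G(d,p), 21.4 kcal/mol at M06-2X/6-31G(d), 17.1 kcal/mol at PBE0-D3(BJ)/def2-SVP and 25.4 kcal/mol at ωB97M-V/def2-TZVP. Take the shifts one at a time, beginning with the first method on the list of three: in electronic energy in the gas phase, the change from B3LYP-D3(BJ)/def2-SVP to PBE0-D3(BJ)/def2-SVP//B3LYP-D3(BJ)/def2-SVP lowers the barrier, counted from the separated molecules, by 1.8 kcal/mol. Next, in electronic energy in the gas phase, the change from B3LYP-D3(BJ)/def2-SVP to M06-2X/6-31G(d)//B3LYP-D3(BJ)/def2-SVP raises the barrier, counted from the separated molecules, by 2.5 kcal/mol. And the last of the three: in electronic energy in the gas phase, the change from B3LYP-D3(BJ)/def2-SVP to M06-2X/6-311+G(d,p)//B3LYP-D3(BJ)/def2-SVP raises the barrier, counted from the separated molecules, by 5.3 kcal/mol.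

Where does the step lead? The path ends with a -25.3 kcal/mol reaction energy between the minima at the two ends of the path, in electronic energy at ωB97M-V/def2-TZVP//B3LYP-D3(BJ)/def2-SVP in the gas phase. The same path shows a -23.9 kcal/mol reaction energy between the minima at the two ends of the path, in electronic energy at B3LYP-D3(BJ)/def2-SVP in the gas phase. The step carries a -28.7 kcal/mol reaction energy between the separate, relaxed molecules of the two sides, in electronic energy at ωB97M-V/def2-TZVP//B3LYP-D3(BJ)/def2-SVP in the gas phase. The blind forecast of -22.0 kcal/mol for the reaction energy in electronic energy between the separate, relaxed molecules of the two sides at ωB97M-V/def2-TZVP//B3LYP-D3(BJ)/def2-SVP in the gas phase turned out 6.7 kcal/mol too high.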